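The forecaster had before it the drawn structures, the list of bonds that change, the level of theory and the medium; no energy, no length and no bond order of the calculation was available to it. The reaction in question is `[H]/N=[CH:3]/[C:7](=N\[H])[N:5](C)[CH2:1][CH3:9]>>[CH2:9]=[CH2:1].C[N:5]=[C:7]=N.N=[CH2:3]`. The reactant `[H]/N=C/C(=N\[H])N(C)CC` gives three products: `C=C`, `CN=C=N` and `C=N`.

What can be read off the drawing is this. H9 sits on C9, the terminal carbon of the ethyl group, and C1 of that group is bonded to N5. N5 is bonded to C7, and C7 to C3. Between reactant and products C9-H9 breaks, C3-H9 forms, C1-N5 breaks and C7-C3 breaks. The six atoms C9, C1, N5, C7, C3 and H9 make up the ring of the transition state.

From this the forecaster reasoned toward a barrier. It reasoned that three sigma bonds are given up for one new sigma bond, and that the only compensation would come from new pi bonding in the fragments. The forecaster judged the bonds to be broken strong and unpolarised, the latter a mistake for C1-N5, which is polarised toward nitrogen, and it thought the hydrogen to be drawn from an unactivated methyl group. The forecaster held that the substituents on N5 and C7 would help the developing cumulated product without changing the cost by much. On the barrier it therefore expected a value above that of ordinary pericyclic hydrogen shifts.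

For the geometry, the forecaster pictured the hydrogen roughly equidistant from its two carbon partners, and it expected both partial bonds to be stretched. The forming bond was expected to be slightly the shorter of the two, because the forecaster thought the accepting carbon would already be rehybridising, a mistaken premise, since C3 is a trigonal imine carbon in both reactant and product. The heavy-atom bonds should, in the forecaster's view, be only partly cleaved, and the transition state as a whole was expected to be central.

Now the geometry of the saddle point. For the four forming and breaking bonds the calculation gives 1.25 Å for C3-H9 and 1.47 Å for C9-H9 and 1.97 Å for C1-N5 and 2.02 Å for C7-C3 at the transition state. For the hydrogen between its two carbons, C9-H9 at the transition state, 1.47 Å, is longer than C3-H9, 1.25 Å.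

How far each bond has changed needs a definition: charges are IAO charges and bond orders are Wiberg bond orders in the IAO basis, at B3LYP-D3(BJ)/def2-SVP on the data set's geometries. On the hydrogen transfer, C3-H9 has made 61% of its change in bond order at the transition state, and C9-H9 has made 66% of its change in bond order. On the two heavy-atom bonds, C1-N5 has made 53% of its change in bond order, and C7-C3 has made 61% of its change in bond order. The calculation also finds that on average the four forming and breaking bonds stand at 60% of their change in bond order, and it gives a synchronicity of 0.96 at the transition state. The two bonds that remain in the products carry, by the calculation, C1-C9 with a bond order of 1.40 at the transition state and N5-C7 with a bond order of 1.61.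

The energies need their convention: the level is B3LYP-D3/TZVP in the gas phase and the energies are given in electronic energy, unless something else is named; a barrier is counted from the reactant as the data set optimised it on its own. The energies are the RGD1 data set's own, at B3LYP-D3/TZVP; the set assigned the saddle point to this reaction with a trained classifier and reports no path followed from it at a DFT level; bond orders and charges are ours, at B3LYP-D3(BJ)/def2-SVP on the data set's geometries. For the fragmentation the calculation gives a barrier of 97.4 kcal/mol in electronic energy at B3LYP-D3/TZVP in the gas phase (above the reactant as the data set optimised it on its own). The balance of the two sides comes out as a reaction energy of 38.7 kcal/mol in electronic energy at B3LYP-D3/TZVP in the gas phase (between the molecules of the two sides, each as the data set optimised it on its own). For the back reaction the calculation gives a 58.7 kcal/mol reverse barrier in electronic energy at B3LYP-D3/TZVP in the gas phase (above the separate products, each as the data set optimised it on its own).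

The verdicts can now be taken item by item. On the energy, the blind forecast of 49.0 kcal/mol for the barrier in electronic energy at B3LYP-D3/TZVP in the gas phase (above the reactant as the data set optimised it on its own) came out 48.4 kcal/mol too low. On the character of the saddle point, the blind forecast that the transition state would be central does not hold: the transition state is late. On the forming bond to hydrogen, the blind forecast of 1.37 Å for C3-H9 at the transition state came out 0.12 Å too long, which counts as a hit. On the breaking bond to hydrogen, the forecast of 1.42 Å for C9-H9 came out 0.05 Å too short, which counts as a hit.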